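As drawn in `Clc1ccccc1[C@H:2]([CH:3]=[CH2:8])[S:4][C:1]#[N:7]>>Clc1ccccc1/[CH:2]=[CH:3]/[CH2:8][N:7]=[C:1]=[S:4]`, the stereogenic carbon C2 of the reactant carries a hydrogen, an ortho-chlorophenyl ring, a vinyl group and the sulfur S4. The vinyl group consists of C3, which bears one hydrogen, and the methylene end C8, which bears two. S4 links C2 to the cyano group, in which C1 is triply bonded to the terminal nitrogen N7. The reactant is an allylic thiocyanate, and the aryl ring sits on the allylic carbon that holds the sulfur. In one step, N7-C8 forms between the cyano nitrogen and the methylene end of the vinyl group, while S4-C2 breaks. At the transition state the reacting atoms C2, C3, C8, N7, C1 and S4 form a ring of six atoms. C2-C3 rises to a double bond, drawn trans in the product, and C3-C8 drops to a single bond. C1-S4 rises to a double bond, and N7-C1 drops from a triple to a double bond. The product is an isothiocyanate, whose nitrogen N7 is now bonded to the methylene carbon C8.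

We have computed 35 reactions of this reaction's class ourselves and counted them into a card (the numbers of one class's reactions, counted together); as drawn, each of them is a [3,3]-sigmatropic rearrangement of an allylic cyanate or thiocyanate to an isocyanate or isothiocyanate; they all start from an allyl thiocyanate; of each the card counts the path that forms the new stereogenic double bond in the (E) form. Electronic energies throughout, at ωB97M-V/def2-TZVP//B3LYP-D3(BJ)/def2-SVP in the gas phase; barriers are measured from the minimum at the reactant end of the path. With 22.8 kcal/mol as their median, eight of ten of the card's barriers fall between 22.5 kcal/mol and 25.4 kcal/mol. For a member left out, the estimate by the others' median lies 1.0 kcal/mol from its calculated barrier on the mean; it comes within two kcal/mol for 74% of the members. This reaction's own estimate, made without it, is 22.8 kcal/mol. For this reaction the calculation gives a barrier of 22.5 kcal/mol. That lies at the lower edge of the span of the card's middle eight tenths, within 0.1 kcal/mol of that end. At 0.3 kcal/mol too high, the estimate's miss is smaller than the card's mean error of 1.0 kcal/mol. At the saddle point, N7-C8 spans 2.16 Å to 2.25 Å over the card's middle eight tenths, is estimated at 2.24 Å and calculated at 2.25 Å; S4-C2 spans 2.60 Å to 2.69 Å over the card's middle eight tenths, is estimated at 2.65 Å and calculated at 2.68 Å.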